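The bonds to be made and broken are named by the labels of `COC(=O)CC(C)(C)[C:4]#[CH:5].C[S:7][OH:8]>>COC(=O)CC(C)(C)/[CH:4]=[CH:5]/[S@@:7](C)=[O:8]`. As drawn, from left to right, this step is a syn addition of a sulfenic acid to an alkyne over five centres, giving the vinyl sulfoxide. Two bonds form, C4-H8 and C5-S7, and one breaks, O8-H8. H8 passes from O8 to C4. In the alkyne, C5 is the terminal carbon and carries its own hydrogen, while C4 is bonded to a carbon bearing two methyl groups. That same carbon carries a methylene group, which leads on to the methyl ester. In the acid, S7 carries a methyl group and O8, and O8 carries H8. C4-C5, a triple bond in the alkyne, is a double bond in the vinyl sulfoxide, with one hydrogen on each of its carbons. That double bond is drawn with the ester-bearing chain on C4 trans to S7 on C5, which places H8 and S7 cis. The sulfur-oxygen bond, single in the acid, is drawn double in the product, where S7 is bonded to the methyl group, O8 and C5 and is drawn with one configuration. Every structure stays as optimised in the gas phase; a solvent model changes the energy alone; barriers are heights above the separated molecules; one level serves throughout, B3LYP-D3(BJ)/def2-SVP, and the energies are electronic. In the gas phase this step's barrier is 6.7 kcal/mol; in a conductor-like polarizable continuum model of toluene it is 8.9 kcal/mol, and the shift is +2.2 kcal/mol. Taking the 338 counted steps of the class together, the same change of medium shifts the barrier by +1.8 kcal/mol in the median, and by +1.4 kcal/mol to +2.1 kcal/mol in eight of ten; this step, itself counted, lies above that span. Should a further step of the class come up, add 1.8 kcal/mol to its barrier in the gas phase to estimate the one in the conductor-like model of toluene; the margin that goes with the estimate is 0.4 kcal/mol (so far does the span reach from its median); the margin tells how well the one medium's barrier can stand in for the other's, nothing on the continuum model's accuracy. Carried out on this step, the rule gives 6.7 kcal/mol plus 1.8 kcal/mol, that is 8.5 kcal/mol; the barrier computed in the conductor-like model of toluene is 8.9 kcal/mol, a distance of 0.4 kcal/mol, inside the margin; had nothing been added, 2.2 kcal/mol would lie between the two; a step past the span's end nearer the median may still be inside the margin, which goes by the longer side.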